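Two bonds to make in `C1CC1[C:3]#[N+:6][CH2-:1].C1CC[C:5](=[O:4])C1>>C1CC[C:5]2(C1)[C:3](C1CC1)=[N:6][CH2:1][O:4]2`: C3-C5 and C1-O4. No bond is drawn as breaking, C3-N6 drops to a double bond, and C5-O4 drops to a single bond. Reading the left side: C3 carries the cyclopropyl group and is triply bonded to N6, N6 carries the formal positive charge, and the methylene end C1 carries the formal negative one. C5 is the carbonyl carbon of the cyclopentanone, with O4 as its oxygen. Reading the right side: C5, C3, N6, C1 and O4 make up a new five-membered ring, and C5 also stays in the old carbocycle. C3 keeps its cyclopropyl group, C1 now sits between N6 and O4, and the formal charges are gone.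

The step drawn here, read from left to right, is a 1,3-dipolar cycloaddition of a nitrile ylide to a carbonyl group.

Note to self: the saddle point and the minima on both sides were optimised at B3LYP-D3(BJ)/def2-SVP, and every other level here is a single point on those structures. Open questions: how high is the barrier at each level, how far apart are the levels for this one saddle point, and how much energy separates the two sides of the step?

One convention for these notes: unless something else is named, barriers are counted from the separated molecules and given in electronic energy, in the gas phase, at B3LYP-D3(BJ)/def2-SVP.

I write down the shifts before the values. Start with M06-2X/6-31G(d): from B3LYP-D3(BJ)/def2-SVP to M06-2X/6-31G(d)//B3LYP-D3(BJ)/def2-SVP the barrier, counted from the separated molecules, moves by 0.1 kcal/mol: the two values count as about the same; both barriers are in electronic energy in the gas phase.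

Next come two levels that share a functional and differ in basis set. For the one that keeps the basis set of the optimisation, from B3LYP-D3(BJ)/def2-SVP to ωB97X-D/def2-SVP//B3LYP-D3(BJ)/def2-SVP the barrier, counted from the separated molecules, rises by 1.5 kcal/mol; both barriers are in electronic energy in the gas phase. For its partner, from B3LYP-D3(BJ)/def2-SVP to ωB97X-D/6-311+G(d,p)//B3LYP-D3(BJ)/def2-SVP the barrier, counted from the separated molecules, rises by 2.1 kcal/mol; both barriers are in electronic energy in the gas phase. Last in the row: from B3LYP-D3(BJ)/def2-SVP to ωB97M-V/def2-TZVP//B3LYP-D3(BJ)/def2-SVP the barrier, counted from the separated molecules, rises by 1.7 kcal/mol; both barriers are in electronic energy in the gas phase.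

Now the barriers themselves, in the same order. The starting value is a 4.9 kcal/mol barrier at B3LYP-D3(BJ)/def2-SVP in the gas phase, in electronic energy, above the separated molecules. Beside it stands a 5.0 kcal/mol barrier at M06-2X/6-31G(d)//B3LYP-D3(BJ)/def2-SVP in the gas phase, in electronic energy, above the separated molecules. The pair with the shared functional opens with a 6.4 kcal/mol barrier at ωB97X-D/def2-SVP//B3LYP-D3(BJ)/def2-SVP in the gas phase, in electronic energy, above the separated molecules. Its partner comes out with a 7.0 kcal/mol barrier at ωB97X-D/6-311+G(d,p)//B3LYP-D3(BJ)/def2-SVP in the gas phase, in electronic energy, above the separated molecules. The row closes with a 6.6 kcal/mol barrier at ωB97M-V/def2-TZVP//B3LYP-D3(BJ)/def2-SVP in the gas phase, in electronic energy, above the separated molecules.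

That leaves the two ends of the step, again in the same order of levels. The starting value here is a reaction energy of -51.5 kcal/mol at B3LYP-D3(BJ)/def2-SVP in the gas phase, in electronic energy, between the separate, relaxed molecules of the two sides. Beside it stands a reaction energy of -62.0 kcal/mol at M06-2X/6-31G(d)//B3LYP-D3(BJ)/def2-SVP in the gas phase, in electronic energy, between the separate, relaxed molecules of the two sides. The shared-functional pair opens with a reaction energy of -59.1 kcal/mol at ωB97X-D/def2-SVP//B3LYP-D3(BJ)/def2-SVP in the gas phase, in electronic energy, between the separate, relaxed molecules of the two sides. Its partner comes out with a reaction energy of -55.5 kcal/mol at ωB97X-D/6-311+G(d,p)//B3LYP-D3(BJ)/def2-SVP in the gas phase, in electronic energy, between the separate, relaxed molecules of the two sides. The row closes with a reaction energy of -57.8 kcal/mol at ωB97M-V/def2-TZVP//B3LYP-D3(BJ)/def2-SVP in the gas phase, in electronic energy, between the separate, relaxed molecules of the two sides.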